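What can be said about the barrier of this reaction before anything is computed for the molecule itself? The starting point is the pair of drawn structures. One reactant is `C[C-:8]=[N+:1]=NN`, in which the carbon C8 carries a formal negative charge and the neighbouring nitrogen N1 a formal positive one; C8 also bears a carbon substituent, and N1 continues through a second nitrogen to a terminal amino group. The other reactant is methane, `[CH4:6]`. The product is `C[CH:8](/[N:1]=N\N)[CH3:6]`.

Reading the two sides against one another gives the bonds that change. C6-H6 breaks in the methane. C8-H6 forms, and C8-C6 forms, so that the carbon and the hydrogen of the severed bond both end on the same atom. C8, H6 and C6 make up a ring of three atoms at the transition state, while N1 stands outside that ring. In the drawings C8-N1 drops to a single bond, and the formal charges on C8 and N1 are gone in the product.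

How high is the passage through that three-atom arrangement? A convention is needed here: barriers are counted from the complex of the two partners; unless something else is named they are given in electronic energy, in the gas phase, at ωB97M-V/def2-TZVP//B3LYP-D3(BJ)/def2-SVP. For this reaction the saddle point corresponds to a 38.4 kcal/mol barrier in electronic energy above the complex of the two partners at ωB97M-V/def2-TZVP//B3LYP-D3(BJ)/def2-SVP in the gas phase. Across the whole path the calculation finds a reaction energy of -47.2 kcal/mol in electronic energy between the minima at the two ends of the path at ωB97M-V/def2-TZVP//B3LYP-D3(BJ)/def2-SVP in the gas phase.

How much of this was within reach from related reactions alone? That depends on what the comparison set is.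

The members of the class share this much: C8-H6 and C8-C6 form, C6-H6 breaks, and C8-N1 changes its bond order, from two reactant molecules, in the RGD1 data set, computed anew at B3LYP-D3(BJ)/def2-SVP. Nothing else is shared by rule. The numbers of the class are counted over 36 of the reactions of this class from the RGD1 data set that we have computed anew, each with a path of our own that joins its two ends.

Within that set there is a median barrier of the class of 29.7 kcal/mol in electronic energy above the complex of the two partners. Toward one edge of the distribution stands a 10th-percentile barrier of the class of 23.3 kcal/mol. Applied to the present case, the class card's estimate of 29.7 kcal/mol for the barrier in electronic energy above the complex of the two partners at ωB97M-V/def2-TZVP//B3LYP-D3(BJ)/def2-SVP in the gas phase, made without this reaction, came out 8.7 kcal/mol too low. The reliability of such a procedure over the set is given by a mean absolute error of 5.3 kcal/mol for the card's own estimate of the barrier in electronic energy (the median of the other members), each member left out in turn.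

Do the geometries transfer in the same way as the energies? For the new carbon-carbon bond the set has a median C8-C6 length of 2.30 Å at the transition states of the class and a 90th-percentile C8-C6 length of 2.43 Å. For the bond that is given up by the hydrocarbon partner it has a median C6-H6 length of 1.45 Å and a 10th-percentile C6-H6 length of 1.36 Å. Turning to this reaction, the class card's estimate of 1.22 Å for C8-H6 at the transition state, made without this reaction, came out 0.01 Å too short. Likewise, the class card's estimate of 2.30 Å for C8-C6 at the transition state, made without this reaction, came out 0.07 Å too long. For the third bond, the class card's estimate of 1.45 Å for C6-H6 at the transition state, made without this reaction, came out 0.05 Å too long. The optimised saddle point itself has lengths of 1.23 Å for C8-H6 and 2.23 Å for C8-C6 and 1.40 Å for C6-H6 at the transition state.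

What do these distances mean for the progress of the individual bonds? As a basis for that question, the bond orders are of Wiberg's kind, in the IAO basis, at B3LYP-D3(BJ)/def2-SVP. On that basis, at the transition state, C8-C6 is less advanced than C8-H6. Also, at the transition state, C8-C6 is less advanced than C6-H6. As for its place along the path, this is a central transition state.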